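The problem is this reaction: `[H]/N=[C:9](/C)[O:5][C:8](=O)[NH2:4]>>[H]/N=[C:9](/C)[NH2:4].O=[C:8]=[O:5]`. The reactant `[H]/N=[C:9](/C)[O:5][C:8]([NH2:4])=O` gives `[H]/N=[C:9](/C)[NH2:4]` and `O=[C:8]=[O:5]`. How high is the barrier, and how long are C9-N4, C9-O5 and C8-N4 at the transition state? For the convention, what follows is electronic energy at B3LYP-D3/TZVP in the gas phase wherever nothing else is named, with each barrier counted from the reactant as the data set optimised it on its own. The energies are the RGD1 data set's own, at B3LYP-D3/TZVP; the set assigned the saddle point to this reaction with a trained classifier and reports no path followed from it at a DFT level; bond orders and charges are ours, at B3LYP-D3(BJ)/def2-SVP on the data set's geometries.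

Which bonds change? In the reactant, O5 bridges C9 and C8, and the amino nitrogen N4 sits on C8. In the products, N4 sits on C9, and O5 stays with C8 in the triatomic product. So C9-N4 forms, C9-O5 breaks and C8-N4 breaks. The methyl group and the imino nitrogen on C9 keep their bonds as drawn.

What kind of transition state does that ask for? The reacting atoms C9, O5, C8 and N4 form a ring of four atoms at the saddle point.

How high should the barrier be? The forecaster reasoned that the lone pair on N4 is partly given to the neighbouring carbonyl group, so that it would be a weak nucleophile. It reasoned that the small ring would force tight angles at every ring atom. It also expected N4 to give up its conjugation with C8 in attacking C9. The forecaster argued that the release of the triatomic product should count against these costs.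

The calculation gives a barrier of 44.7 kcal/mol in electronic energy at B3LYP-D3/TZVP in the gas phase (above the reactant as the data set optimised it on its own). On that number, the blind forecast of 40.0 kcal/mol for the barrier in electronic energy at B3LYP-D3/TZVP in the gas phase (above the reactant as the data set optimised it on its own) came out 4.7 kcal/mol too low.

What do the two sides of the reaction say in energy? The calculation gives a reaction energy of -10.0 kcal/mol in electronic energy at B3LYP-D3/TZVP in the gas phase (between the molecules of the two sides, each as the data set optimised it on its own). For the back reaction it gives a reverse barrier of 54.7 kcal/mol in electronic energy at B3LYP-D3/TZVP in the gas phase (above the separate products, each as the data set optimised it on its own).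

How long are the partial bonds in the ring? The forecaster expected the new bond from N4 to C9 to be fairly advanced at the saddle point. It reasoned that the bond from N4 to C8 would be stretched further, because the growing double bond between carbon and oxygen at C8 should weaken it.

The calculated saddle point has C9-N4 at 1.89 Å and C9-O5 at 1.92 Å and C8-N4 at 1.53 Å at the transition state. On the forming bond, the forecast of 1.65 Å for C9-N4 came out 0.24 Å too short. On the breaking bond to C8, the forecast of 1.85 Å for C8-N4 came out 0.32 Å too long.

How far has each bond come? For what these quantities mean, bond orders are Wiberg bond orders in the IAO basis and charges are IAO charges, at B3LYP-D3(BJ)/def2-SVP on the data set's geometries. On the shares of change: C9-N4 stands at 39% of its change in bond order at the transition state, C9-O5 stands at 64% of its change in bond order, and C8-N4 stands at 33% of its change in bond order. Between the two breaking bonds, at the transition state, C9-O5 is further along than C8-N4, and the bond order of C8-N4 at the transition state, 0.81, is larger than that of C9-O5, 0.35. Between the two bonds at C9, C9-O5 is further along than C9-N4 at the transition state. The fourth ring bond appears as C8-O5 with a bond order of 1.35 at the transition state.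

Where does the saddle point stand between the two sides? By the average, the three forming and breaking bonds have made 45% of their change in bond order on average, and this is a central transition state.

The answer: a barrier of 44.7 kcal/mol in electronic energy at B3LYP-D3/TZVP in the gas phase (above the reactant as the data set optimised it on its own); C9-N4 at 1.89 Å and C9-O5 at 1.92 Å and C8-N4 at 1.53 Å at the transition state.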